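`c1cc([C:8]([CH:1]=[C:4]=[O:9])=[O:2])ccn1.C[C:5]#[CH:10]>>C[c:5]1[c:4](=[O:9])[cH:1][c:8](-c2ccncc2)[o:2][cH:10]1`

`CC[C:8](=[O:2])[CH:1]=[C:4]=[O:9].C[C:5]#[CH:10]>>CC[c:8]1[o:2][cH:10][c:5](C)[c:4](=[O:9])[cH:1]1`

As drawn, from left to right, either reaction is a [4+2] cycloaddition of an alpha-oxoketene with an alkyne to a 4H-pyran-4-one.

One group separates the two structures: C8 carries a 4-pyridyl ring in the 4-pyridyl member and an ethyl group in the ethyl member. All else in the drawing is shared. In each member the first molecule holds a ketene unit, with C1 doubly bonded to C4 and C4 doubly bonded to O9. C1 is attached to the carbonyl carbon C8, whose oxygen is O2. The second molecule is an alkyne with a triple bond between C5 and C10; C5 bears a methyl group and C10 a hydrogen. Two bonds form, O2-C10 and C4-C5, and none of the drawn bonds breaks. O2-C8 drops to a single bond, C1-C4 drops to a single bond, C8-C1 rises to a double bond, and the triple bond C10-C5 becomes a double bond. The varied group sits on C8, an atom that gains no new neighbour. C8 stands directly next to O2, one end of the new bond O2-C10, and two bonds away from C4. Each product is a six-membered ring. Its ring atoms run O2, C10, C5, C4, C1, C8, with O9 as the carbonyl oxygen on C4.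

The zero of both barriers is the separated molecules; the geometries come from the gas phase for both media; gaps of 1.0 kcal/mol or less are left uncalled; every barrier below is an electronic energy at B3LYP-D3(BJ)/def2-SVP.

In the gas phase one finds a barrier of 16.0 kcal/mol for the 4-pyridyl member and of 16.8 kcal/mol for the ethyl member; at 0.8 kcal/mol apart the two are too close to call.

The barriers in a conductor-like polarizable continuum model of acetonitrile are 19.3 kcal/mol for the 4-pyridyl member and 20.4 kcal/mol for the ethyl member: the 4-pyridyl member has the lower barrier, by 1.1 kcal/mol.

Going from the gas phase to the conductor-like model of acetonitrile, the barrier of the 4-pyridyl member moves by +3.3 kcal/mol, that of the ethyl member by +3.6 kcal/mol; the gap, the ethyl member's barrier less the 4-pyridyl member's, goes from +0.8 kcal/mol to +1.1 kcal/mol: a move of 0.3 kcal/mol.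

Among 299 counted pairs that 216 reactions of the class form, a single barrier moves by a median of 2.6 kcal/mol, the gap of a pair by a median of 0.4 kcal/mol, signs left aside; eight of ten gaps stay within 0.7 kcal/mol; 196 of the pairs have a gap that is called in the gas phase: in the conductor-like model of acetonitrile the order is kept in 170 of these, turned round in 2 and too close to call in 24; this pair is among those counted.

Where a further pair of the class comes in, carry the gap over from the gas phase to the conductor-like model of acetonitrile unchanged and allow 0.7 kcal/mol, which covers eight cases of ten; against a gap's 0.4 kcal/mol, a barrier's own median move is 2.6 kcal/mol: twice as much or more; these numbers leave aside how near the continuum model comes to the truth.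

With 0.3 kcal/mol, the move of this pair's gap lies within the allowance of 0.7 kcal/mol; too close to call in the gas phase, the pair's order is called in the conductor-like model of acetonitrile: the 4-pyridyl member has the lower barrier.

How often such an estimate holds was counted on some computed cases of the class; for further cases it may hold less often.

Outside that comparison, on the same geometries, the more reliable ωB97M-V/def2-TZVP gives gas-phase barriers of 24.2 kcal/mol for the 4-pyridyl member and 25.5 kcal/mol for the ethyl member.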